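`[RhH2+:3]<-1(<-[P:6](C)(C)C)(<-[CH:4](=[CH2:1]1)Cn1c2c(cc1-c1ccccc1)CCCC2)(<-[OH]C)<-[P:5](C)(C)C`

Your organic partner is an alkene, held side-on through C4 and C1 by Rh3. C1 is the end carbon, and C4 carries a methylene arm running to the nitrogen of a pyrrole ring, which is fused to a six-membered carbon ring and bears a phenyl group on the carbon next to that nitrogen. Here is the step: `[RhH2+:3]<-1(<-[P:6](C)(C)C)(<-[CH:4](=[CH2:1]1)Cn1c2c(cc1-c1ccccc1)CCCC2)(<-[OH]C)<-[P:5](C)(C)C>>[RhH+:3](<-[P:5](C)(C)C)(<-[OH]C)([C@H:4]([CH3:1])Cn1c2c(cc1-c1ccccc1)CCCC2)<-[P:6](C)(C)C`

What happens here is a hydride shift from a cationic rhodium dihydride to the end carbon of a bound alkene. What else sits on the metal? The ligands on Rh3 at the start include two trimethylphosphine ligands and methanol, alongside H3 and a second hydride. At the start the alkene is already lined up with the bond from Rh3 to H3. The origin of geometries and energies is OrbMol v2, which is a neural network potential. The whole assembly is an ion: the complex carries one positive charge in all, with no counterion.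

A forecaster had the kind of step, the drawing and a short note on the start, and no number. It reasoned that an electron-poor cationic metal held the alkene mainly through donation into the metal and had already polarised it, while each hydride weakened the bonding opposite it, and both points favoured easy migration. It took the trimethylphosphines for compact donors adding little penalty and methanol for a weak ligand free to relax. The metal sliding onto C4 gave a crowded secondary alkyl, and the forecaster thought the arm beside C4 would lift the saddle point slightly, though it could turn away. With the alkene already aligned, little reorganisation seemed necessary, and the barrier looked low. It judged the step slightly downhill, with agostic contact from the new methyl group or the arm's ring recovering part of what the unsaturated cation lost, and it placed the saddle point early to central, with the metal keeping contact with the migrating hydrogen.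

Now the calculation. OrbMol v2 aims to copy ωB97M-V/def2-TZVPD, and a small network trained at that level on like steps corrected its electronic energies. Here is the zero for your energy scale. Gas-phase electronic energy is meant, counted from the first minimum. How tall is the climb? The calculation finds a 2.1 kcal/mol barrier. The barrier comes from a single initial conformer. For the barrier the guess stood at 7.0 kcal/mol, 4.9 kcal/mol too high.

Where does the step finish? The end lies 4.3 kcal/mol below the start. For the end minus the start the forecast was -3.0 kcal/mol, 1.3 kcal/mol too high. The same profile gives 6.4 kcal/mol for the reverse step. One barrier of the step, forward or back, lies near the method's error. Zero-point energy is left out of the electronic energies, and a hydrogen moves in this step.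

What happens to the bonds? C1-H3 forms, and Rh3-H3 and Rh3-C1 pass into an agostic contact. Rh3-H3 is 1.57 Å before the step, 1.61 Å in the transition structure and 1.87 Å after the step. The guess for Rh3-H3 at the saddle point, 1.67 Å, ended up 0.06 Å too long. Rh3-C1 is 2.25 Å at the transition state, against 2.27 Å before the step and 2.34 Å after the step. The drawing leaves it out, but at the end H3 and C1 are still held by Rh3, an agostic contact. C1-H3 is 1.18 Å after the step. The saddle-point length of C1-H3 is left out, as the method fixes it less well.

How does the rest of the frame respond? C4-C1 is 1.38 Å before the step, 1.42 Å in the transition structure and 1.50 Å after the step. At the transition state Rh3-C4 is 2.16 Å, after the step 2.06 Å. The angle C4-Rh3-H3 goes from about 100° before the step to about 85° at the saddle and to 69° after the step. Before the step Rh3-P5 is 2.29 Å, at the saddle point 2.32 Å, after the step 2.38 Å. Rh3-P6 moves from 2.38 Å through 2.34 Å in the transition structure to 2.23 Å. Forms with the ligands rearranged were not computed.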